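In `C/[N:5]=[CH:2]/[CH:1]=[CH:9]\[O:7][C:6](=O)N1CCOCC1>>C[N:5](/[CH:2]=[CH:1]\[CH:9]=[O:7])[C:6](=O)N1CCOCC1`, N5-C6 has to be made and O7-C6 has to be broken. Both bonds end at C6, the carbonyl carbon of a carbamoyl group, so the step carries that group from an oxygen to a nitrogen. On the left, C6 holds three partners: O7, the doubly bonded carbonyl oxygen, and the nitrogen of a morpholine ring, a ring of six atoms as drawn. The reactant is a carbamate on an enol oxygen. O7 is tied to C9, C9 carries a double bond to C1, C1 is tied to C2, and C2 carries a double bond to N5, the imine nitrogen with its methyl group. The chain between O7 and N5 holds three carbons, C9, C1 and C2, and the C1-C9 double bond is drawn with O7 and C2 on the same side.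

With N5 taking up C6 and O7 giving it away, the bonds of the chain have to change as well. C1-C9 drops to a single bond, C2-C1 rises to a double bond, N5-C2 drops to a single bond and C9-O7 rises to a double bond. On the right, N5 carries three single bonds, to the methyl carbon, to C2 and to C6, so C6 stands between two nitrogens and belongs to a urea, while C9 and O7 make up an aldehyde at the end of the chain. The C2-C1 double bond of the product is drawn with N5 and C9 on the same side. No hydrogen changes its place in the drawn structures. How high is the barrier for this transfer of the carbamoyl group?

Energies are electronic, at B3LYP-D3(BJ)/def2-SVP; the barrier is counted from the minimum at the reactant end of the path; each number in a solvent rests on single points at the gas-phase geometries and is set against the gas phase; 0.5 kcal/mol or less counts as about the same. For this passage of C6 from O7 to N5 the calculation arrives at a barrier of 14.5 kcal/mol in the gas phase. The morpholine ring and the methyl group on N5 hold no bond that changes. For acetonitrile, the conductor-like model lowers the barrier by 1.2 kcal/mol; SMD lowers it by 1.2 kcal/mol. For toluene, the conductor-like model lowers the barrier by 0.6 kcal/mol; SMD lowers it by 0.8 kcal/mol. In the conductor-like model the barrier comes out 0.6 kcal/mol lower in acetonitrile than in toluene. The charges are IAO charges. The labelled atoms are the imine nitrogen N5, the chain carbons C2, C1 and C9, the oxygen O7 and the carbonyl carbon C6; at them N5-C6 forms, O7-C6 breaks, C2-C1 rises to a double bond, C9-O7 rises to a double bond, N5-C2 drops to a single bond and C1-C9 drops to a single bond. Signs aside, the labelled atoms bear about as much charge at the transition state as at the reactant end of the path. Of every 100 steps computed alike whose labelled atoms bear about as much charge, signs aside, at the transition state, acetonitrile in the conductor-like model lowers the barrier in 51, leaves it about the same in 33 and raises it in 16: this step is one of the 51 with the lower barrier; in SMD acetonitrile lowers this step's barrier.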